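In `OC[CH:4](O)[N+:6]#[C-:3]>>OC[CH:4](O)[C:3]#[N:6]` the bond C4-C3 has to form and the bond C4-N6 has to break. This step is classed by the bonds that change in it: a carbon-carbon bond forms and a carbon-nitrogen bond breaks; the other members are steps that start from one molecule, taken from a public data set and computed anew, that share this pattern. Membership goes by the changing bonds and by which of them share an atom, not by what else the molecule bears; the largest member has 10 non-hydrogen atoms. The reactant is an isocyanide, with its two-carbon backbone attached to the functional group through nitrogen. C4 bears four different groups: a hydrogen, a hydroxyl group, a hydroxymethyl group and N6. N6 carries a formal positive charge and has a triple bond to C3. C3 is the end atom of the molecule, bears no other atom and carries a formal negative charge. The two formal charges sit on neighbouring atoms, and the molecule as a whole is neutral. C4 is the atom that both changing bonds share, and its two partners in those bonds, N6 and C3, are bonded directly to each other. The product is a nitrile with no formal charges. The new bond C4-C3 gives a chain of three carbons, and C4 now bears C3 in the place of N6. C3 now stands between C4 and N6, and N6 has become the end atom, bearing no atom apart from C3. Barriers from the minimum at the reactant end of the path, in electronic energy, in the gas phase, on geometries optimised at B3LYP-D3(BJ)/def2-SVP. 36.8 kcal/mol at B3LYP/def2-SVP, 36.1 kcal/mol at B3LYP-D3(BJ)/def2-SVP: this step's barrier moves by -0.7 kcal/mol between the two. Its class, 155 steps computed alike, has a median of +0.3 kcal/mol for that change, with eight of ten from -0.3 kcal/mol to +0.8 kcal/mol: this step lies under the lower end of that span. The class's median move is small, +0.3 kcal/mol, so it is the allowance that counts; for a next step of this class computed alike, add the class's median to its barrier at B3LYP/def2-SVP and allow 0.6 kcal/mol either way for the barrier at B3LYP-D3(BJ)/def2-SVP: eight of ten or more of the counted steps lay inside. For this step the sum of 36.8 kcal/mol and the median is 37.1 kcal/mol; the barrier at B3LYP-D3(BJ)/def2-SVP is 36.1 kcal/mol, 1.0 kcal/mol away, outside the allowance; without the median the distance is 0.7 kcal/mol; on this step the median added makes the miss larger, not smaller. This step is itself among the 155 steps counted.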